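`c1ccc(OC[C@:9]2([Cl:4])[N:2]=[N:7]2)cc1`

How evenly do the two ring bonds at C9 let go when this diazirine gives up its nitrogen? Start with the drawing: `c1ccc(OC[C@:9]2([Cl:4])[N:2]=[N:7]2)cc1>>c1ccc(OC[C:9][Cl:4])cc1.[N:2]#[N:7]`. As drawn, from left to right, this step is a loss of dinitrogen from a diazirine to a carbene.

The starting molecule holds a three-membered ring with a double bond between its two nitrogens. C9 is the ring carbon. It carries the chlorine, Cl4, and a methylene group that leads through an oxygen to a benzene ring. Two bonds have to break, C9-N2 and C9-N7. The two nitrogens leave as one molecule, drawn with a triple bond where the ring has a double bond. C9 ends up with the chlorine and the methylene carbon as its two neighbours, and the side chain with its oxygen and benzene ring comes through as drawn.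

The ring as optimised has C9-N2 measuring 1.45 Å at the reactant end of the path and C9-N7 measuring 1.45 Å. What happens to that pair on the way up? Do both bonds stretch by the same amount, or does the ring open lopsidedly? The saddle point shows 1.76 Å for C9-N2 and 2.05 Å for C9-N7 at the transition state.

Length is one measure of a breaking bond, and bond order is another. The bond orders are of Wiberg's kind, in the IAO basis and the charges are IAO charges, at B3LYP-D3(BJ)/def2-SVP. The bond order of C9-N7 at the transition state, 0.49, is smaller than that of C9-N2, 0.62. How far has each bond travelled? C9-N2 has covered 35% of the way to its product bond order at the transition state, and C9-N7 has covered 49% of the way to its product bond order. The two breaking bonds have made 42% of their change in bond order on average. The evenness of the ring opening comes out as a synchronicity of 0.84 at the transition state. The departing nitrogen pair shows a bond order of 2.42 for N2-N7 at the transition state.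

What about the charge on the carbon that is left behind? The reactant has C9 with a charge of 0.14 e at the reactant end of the path, and the transition state has C9 with a charge of -0.08 e at the transition state.

Where does this point lie between the ring and the carbene? The transition state is central, and the path has a single stage.

What remains is the price of getting there, and where the step ends. Unless something else is named, an energy here is an enthalpy at B3LYP-D3(BJ)/def2-TZVP on geometries from B3LYP-D3(BJ)/def2-SVP in the gas phase, and a barrier is counted from the reactant at its lowest located minimum. For this step the calculation gives a barrier of 26.4 kcal/mol in enthalpy above the reactant at its lowest located minimum at B3LYP-D3(BJ)/def2-TZVP//B3LYP-D3(BJ)/def2-SVP in the gas phase. With the carbene and dinitrogen apart, the step closes with a reaction energy in enthalpy between the separate, relaxed molecules of the two sides at B3LYP-D3(BJ)/def2-TZVP//B3LYP-D3(BJ)/def2-SVP in the gas phase that comes to 1.0 kcal/mol.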